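`[CH:9]#[N+:4][NH-:3].C/[N:6]=[CH:7]/CC(F)F`

Let us take this slowly and put on the board what has to be made: C9-N6 and N3-C7, two new bonds, and in the drawing nothing breaks outright. The step as drawn is `[CH:9]#[N+:4][NH-:3].C/[N:6]=[CH:7]/CC(F)F>>C[N:6]1[CH:9]=[N:4][NH:3][C@H:7]1CC(F)F`.

On the left stands `[CH:9]#[N+:4][NH-:3]`. C9 carries one hydrogen and a triple bond to N4, N4 bears the formal positive charge, and N3 bears the formal negative charge and a hydrogen of its own. So C9, N4 and N3 form a chain, with a carbon at one end and a nitrogen at the other. Its partner is `C/[N:6]=[CH:7]/CC(F)F`, with a double bond N6-C7, a methyl group on N6 and a difluoroethyl group on C7.

Now the right side. In `C[N:6]1[CH:9]=[N:4][NH:3][C@H:7]1CC(F)F` the atoms N6, C9, N4, N3 and C7 make up a five-membered ring. N6-C7 drops to a single bond. C9-N4 is drawn there as a double bond, where the left side has a triple bond. N3 keeps its hydrogen, the formal charges on N4 and N3 are gone, and C7 has become a stereocentre. Each new bond joins an end of the chain to an end of the double bond: C9 goes to N6, and N3 goes to C7.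

The step drawn here, read from left to right, is a 1,3-dipolar cycloaddition of a nitrile imine to an imine.

We want to follow this from the left of the board to the right, and two conventions go up beside the drawing. Unless something else is named, an energy here is an electronic energy at B3LYP-D3(BJ)/def2-SVP in the gas phase, and a barrier is counted from the complex of the two partners. By bond order is meant the Wiberg bond order in the IAO basis, by charge the IAO charge.

Our eyes go to the two pairs, C9 with N6 and N3 with C7: at 2% of the stretch of the path in which the bonds change the electronic energy at B3LYP-D3(BJ)/def2-SVP in the gas phase is 6.1 kcal/mol above the complex of the two partners, with C9-N6 at 2.44 Å (bond order 0.09), N3-C7 at 2.71 Å (0.05).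

Where on the way does the transition state lie? The transition state lies at 22% of the stretch of the path in which the bonds change.

How high is it? The calculation gives a 9.2 kcal/mol barrier in electronic energy above the complex of the two partners at B3LYP-D3(BJ)/def2-SVP in the gas phase. Beside it we write a 9.4 kcal/mol barrier in electronic energy above the complex of the two partners at ωB97M-V/def2-TZVP//B3LYP-D3(BJ)/def2-SVP in the gas phase.

Is this transition state early or late? Judged by how far the bond changes have come at the transition state, 21% on average (under 40% early, over 60% late), the transition state is early; the per cent of the stretch says where it lies on the way, which is another measure.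

We still have the two new bonds to compare, C9-N6 and N3-C7. Do they change together, or one after the other? Along the path N3-C7 lags behind C9-N6. Bond by bond, C9-N6 reaches half of its change at 33% of the stretch of the path in which the bonds change, and N3-C7 reaches half of its change at 67% of that stretch. The path runs in two stages through a single transition state, with no minimum between them.

Back to C9 with N6 and N3 with C7, at a new place on the path: at 75% of the stretch of the path in which the bonds change the electronic energy at B3LYP-D3(BJ)/def2-SVP in the gas phase is 20.8 kcal/mol below the complex of the two partners, with C9-N6 at 1.43 Å (bond order 1.02), N3-C7 at 2.04 Å (0.60).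

At 75% of that stretch the path is not yet at its end: the energy there lies 31.0 kcal/mol above the minimum at the product end of the path. The step as drawn comes to a -51.8 kcal/mol reaction energy in electronic energy between the minima at the two ends of the path at B3LYP-D3(BJ)/def2-SVP in the gas phase.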